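`Fc1c(F)c(F)c([C:2]([CH:7]=[C:3]=[O:8])=[O:5])c(F)c1F.[CH2:9]=[O:1]`

Which bonds change when this alpha-oxoketene meets formaldehyde, and how high is the barrier of the step?

A pentafluorophenyl ring sits on the ketone carbon C2 of `Fc1c(F)c(F)c([C:2]([CH:7]=[C:3]=[O:8])=[O:5])c(F)c1F`. Next to C2 stands C7, which bears one hydrogen and links C2 to the ketene carbon C3, and C3 carries O8. The partner, `[CH2:9]=[O:1]`, bears two hydrogens on C9, which is double-bonded to O1. The product as drawn is `Fc1c(F)c(F)c([C:2]2=[CH:7][C:3](=[O:8])[O:1][CH2:9][O:5]2)c(F)c1F`.

The step drawn here, read from left to right, is a [4+2] cycloaddition of an alpha-oxoketene with a carbonyl compound to a 1,3-dioxin-4-one.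

From the alpha-oxoketene, the chain O5, C2, C7 and C3 reacts. Its two ends are O5 and C3. From formaldehyde, the two atoms of the carbon-oxygen double bond react, C9 and O1. Two bonds form between these ends: O5-C9 joins the ketone oxygen to the formaldehyde carbon, and C3-O1 joins the ketene carbon to the formaldehyde oxygen. Each end of the chain thus finds the partner atom of the opposite element. Within the chain, O5-C2 drops to a single bond, C2-C7 rises to a double bond, and C7-C3 drops to a single bond. In the partner, C9-O1 drops to a single bond. The five fluorine atoms stay on the aryl ring, and no bond of that ring is among those that change.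

New in the product is a six-membered ring of O5, C2, C7, C3, O1 and C9, in which C9 is a methylene group between two ring oxygens. C2 now bears the aryl ring, O5 and a double bond to C7, while C3 bears O1 and the carbonyl oxygen O8, which stands outside the ring.

Both barriers are electronic energies in the gas phase, counted from the complex of the two partners, on geometries from B3LYP-D3(BJ)/def2-SVP. Counted from the separated molecules this step's barrier at B3LYP-D3(BJ)/def2-SVP is negative, -2.2 kcal/mol: the two first bind to a complex 7.3 kcal/mol below them, and the saddle point still lies below where they started; so the barriers here count from that complex. The depth of the complex is no sharp number here: in a double-zeta basis close partners borrow each other's basis functions, and that lowers both the complex and the transition state by a few kcal/mol against the separated molecules. +1.4 kcal/mol: by so much this step's barrier moves from B3LYP-D3(BJ)/def2-SVP, 5.1 kcal/mol, to B3LYP-D3(BJ)/def2-TZVP, 6.5 kcal/mol. The class's own record, 248 steps computed alike: a median move of +1.7 kcal/mol, eight of ten from +0.8 kcal/mol to +2.4 kcal/mol: this step lies inside that span. The barrier at B3LYP-D3(BJ)/def2-SVP with the class's median added came within 0.9 kcal/mol of the barrier at B3LYP-D3(BJ)/def2-TZVP in eight of ten or more of these steps: allow for as much on a next step of the class. This step's own sum, 6.8 kcal/mol, misses its barrier at B3LYP-D3(BJ)/def2-TZVP by 0.3 kcal/mol: within the allowance; taken as it is, the barrier at B3LYP-D3(BJ)/def2-SVP misses that at B3LYP-D3(BJ)/def2-TZVP by 1.4 kcal/mol; this step is itself among the 248 steps counted.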